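The forecaster could see the structures, the bonds that change, the level and the medium, and could see no computed number. For a synthetic chemist that is a familiar seat: a drawing, and a question about how hard the step will be. The drawing is this: `F[C:8](=[CH2:4])/[C:5](Cl)=[CH:9]\[CH3:3]>>F/[C:8]([CH3:4])=[C:5](\Cl)[CH:9]=[CH2:3]`. The step drawn here, read from left to right, is a [1,5]-sigmatropic hydrogen shift.

Start with the left side. C3 is a methyl carbon that carries H3, and it is joined to C9. C9 is double-bonded to C5, which bears the chlorine. C5 is joined to C8, which bears the fluorine, and C8 is double-bonded to the methylene end, C4. On the right side, the former H3 sits on C4, which is now a methyl carbon. The H3-C3 bond breaks and the H3-C4 bond forms. C3-C9 rises to a double bond, and so does C5-C8. C9-C5 drops to a single bond, and so does C8-C4. The fluorine and the chlorine end up on one shared double bond, and C9 and C3 make up a vinyl end.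

The forecaster pictured H3 shared between C3 and C4 at the transition state. It reasoned that the chain would have to fold into a nearly flat shape to bring C3 and C4 within reach of H3. It argued that the fixed arrangement about the double bond between C9 and C5 would allow this folding. The forecaster thought the cost would come from sharing a hydrogen between two carbons and from lining up the chain. It judged that the fluorine and the chlorine would have only a slight effect, because they stood on the spine of the chain and away from its ends. The forecaster expected a barrier close to that of a simple substituted pentadiene. It reasoned that reactant and product would be close in energy, and that the transition state would therefore be central. H3 should stand about equally far from C3 and C4, with both partial bonds stretched to the same length.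

Now the calculation. Here the level is ωB97M-V/def2-TZVP//B3LYP-D3(BJ)/def2-SVP in the gas phase, energies are told in electronic energy and a barrier is measured from the minimum at the reactant end of the path, save where something else is named. The step costs a 38.8 kcal/mol barrier in electronic energy above the minimum at the reactant end of the path at ωB97M-V/def2-TZVP//B3LYP-D3(BJ)/def2-SVP in the gas phase. The blind forecast of 36.5 kcal/mol for the barrier in electronic energy above the minimum at the reactant end of the path at ωB97M-V/def2-TZVP//B3LYP-D3(BJ)/def2-SVP in the gas phase proved 2.3 kcal/mol too low. The balance of the step comes to a -0.3 kcal/mol reaction energy in electronic energy between the minima at the two ends of the path at ωB97M-V/def2-TZVP//B3LYP-D3(BJ)/def2-SVP in the gas phase.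

Next, the hydrogen itself. The two reference points are an H3-C3 distance of 1.10 Å at the reactant end of the path and an H3-C4 distance of 1.10 Å at the product end of the path. The optimised saddle structure has an H3-C4 distance of 1.44 Å at the transition state. The forecast of 1.42 Å for H3-C4 proved 0.02 Å too short, which counts as a hit. On the departing side it has an H3-C3 distance of 1.43 Å. The forecast of 1.42 Å for H3-C3 proved 0.01 Å too short, which counts as a hit.

By bond order is meant the Wiberg bond order in the IAO basis, by charge the IAO charge, at B3LYP-D3(BJ)/def2-SVP. The bonds to the hydrogen show a bond order of 0.46 for H3-C4 at the transition state and a bond order of 0.46 for H3-C3. Along the carbon chain stand a bond order of 1.38 for C3-C9 and a bond order of 1.35 for C5-C8. Their neighbours show a bond order of 1.44 for C9-C5 and a bond order of 1.36 for C8-C4.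

The charges at the ends of the shift are worth a look. H3 carries 0.14 e on H3 at the reactant end of the path and 0.15 e on H3 at the transition state. C3 carries -0.39 e on C3 at the reactant end of the path and -0.36 e on C3 at the transition state. C4 carries -0.34 e on C4 at the reactant end of the path and -0.39 e on C4 at the transition state.

How far has each bond come? The path has a single stage, and along the path H3-C3 and H3-C4 change together. The step has a synchronicity of 0.96 at the transition state. H3-C4 has covered 48% of the way to its product bond order at the transition state, and H3-C3 has covered 52% of the way to its product bond order. The two forming and breaking bonds have made 50% of their change in bond order on average. The blind forecast that the transition state would be central holds: this is a central transition state.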